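`C[C:12](=O)[C@@H:4](N)[C:7](N)=[O:11]>>C[C:12](=O)[O:11]/[C:7](N)=[CH:4]/N` is the first reaction and `c1no[c:6](=[O:5])[nH:8]1>>c1no[c+:6]([OH:5])[n-:8]1` is the second reaction; each turns one molecule into one isomer. Do the barriers of such a pair keep their order and their distance on the way from electronic energy to free energy?

The first reaction starts from an open chain, `C[C:12](=O)[C@@H:4](N)[C:7](N)=[O:11]`. Its centre is C4, a stereocentre that carries one hydrogen, an amino group and two carbonyl carbons. One of these is C12, the carbonyl carbon of an acetyl group, which bears a methyl group and its own doubly bonded oxygen. The other is C7, the carbon of a primary amide, which bears an amino group and the carbonyl oxygen O11. The acetyl group moves from carbon to oxygen. C4-C12 breaks and C12-O11 forms, while the methyl group and the acetyl oxygen stay on C12 throughout. C7-O11 drops to a single bond, and C4-C7 rises to a double bond. The reacting atoms C12, C4, C7 and O11 form a ring of four atoms at the transition state. The product `C[C:12](=O)[O:11]/[C:7](N)=[CH:4]/N` is an acetate ester whose singly bonded oxygen O11 is attached to an alkene carbon. C7 holds that oxygen and its amino group, and C4 holds its hydrogen and its amino group. New at the end are the ester link and a carbon-carbon double bond with a drawn geometry. Gone are the ketone, the amide carbonyl group and the stereocentre at C4.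

The second reaction starts from a heterocycle, `c1no[c:6](=[O:5])[nH:8]1`. The ring as drawn has five members: two carbons, two nitrogens and one oxygen. C6 lies between the ring oxygen and N8 and carries the exocyclic oxygen O5 by a double bond. N8 bears the hydrogen H8. The other ring carbon and the other ring nitrogen keep their neighbours. A hydrogen atom is the group that moves here: N8-H8 breaks and O5-H8 forms. O5-C6 drops to a single bond. The reacting atoms H8, N8, C6 and O5 form a ring of four atoms at the transition state. The product `c1no[c+:6]([OH:5])[n-:8]1` keeps the heterocycle and carries a hydroxy group on C6. Its drawing places a positive formal charge on C6 and a negative one on N8. New at the end are the hydroxy group and the pair of formal charges. Gone are the carbonyl group and the nitrogen-bound hydrogen.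

Read side by side, the drawings share several features. Each reaction shifts a group from one end of a three-atom unit to the other, and the receiving end is a carbonyl oxygen. Each passes through a ring of four reacting atoms, and each turns a drawn carbon-oxygen double bond into a single bond. The drawings also part in several places. The group that moves is an acetyl group in one case and a hydrogen atom in the other. It leaves a carbon in one case and a nitrogen in the other. One skeleton is an open chain and the other is a ring. One product is drawn without formal charges and the other with two, and a stereocentre disappears in the open chain alone. As to the atoms at the ends of the changing bonds, one or more of the bonds that form or break in the second reaction end at a hydrogen atom, in the first reaction none does; both start from one molecule and end as one.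

All barriers here stand at ωB97M-V/def2-TZVP on geometries from B3LYP-D3(BJ)/def2-SVP in the gas phase; each barrier is counted from the minimum at the reactant end of the path. The frequencies at B3LYP-D3(BJ)/def2-SVP give the zero-point and thermal terms; the temperature is 298.15 K. For the first reaction, in kcal/mol: 56.5 in electronic energy, 54.6 with zero-point energy, 54.5 as an enthalpy, 55.1 as a free energy (harmonic, 1 atm), 54.7 as a free energy (low modes after Grimme, 1 M). For the second reaction, in kcal/mol: 55.5 in electronic energy, 52.1 with zero-point energy, 52.0 as an enthalpy, 52.1 as a free energy (harmonic, 1 atm), 52.1 as a free energy (low modes after Grimme, 1 M).

What does zero-point energy do to each barrier? In the calculation, zero-point energy shifts the second reaction's barrier by -3.4 kcal/mol and the first reaction's by -1.9 kcal/mol; 1.5 kcal/mol lies between the two steps, and the lower one is the second reaction's. What comes in between enthalpy and free energy? By the computed thermal terms, going from enthalpy to free energy (harmonic, 1 atm) moves the first reaction's barrier by +0.6 kcal/mol and the second's by +0.1 kcal/mol: about the same step in both. And the change of standard state? A move of the standard state from 1 atm to 1 M changes neither free-energy barrier: one species goes in and one saddle point comes out in each reaction. Where do the two zero-point steps stand among other computed reactions of their kinds? Set against its own kind, the first reaction's zero-point step, -1.9 kcal/mol, lies between the first and the last tenth of the 4,051 computed reactions from one molecule with no hydrogen among the atoms whose bonds form or break: median -1.8 kcal/mol, first and last tenth -3.3 kcal/mol and -0.8 kcal/mol. On the other side, among the 2,900 computed reactions from one molecule with a hydrogen among the atoms whose bonds form or break the zero-point step has a median of -3.7 kcal/mol and its first and last tenth at -5.5 kcal/mol and -2.6 kcal/mol: the second reaction's, -3.4 kcal/mol, lies between these two tenths. The opening question can now be taken up: in electronic energy the first reaction's barrier is the higher by 1.0 kcal/mol, in free energy (low modes after Grimme, 1 M) by 2.6 kcal/mol: the gap has grown by 1.6 kcal/mol. In this pair, the zero-point step is the lower where a hydrogen is among the atoms whose bonds form or break, as in 81 of 100 pairs of this kind.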